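In `C/C(c1ccncc1)=[C:4]1\[CH2:2][C:5](=O)[O:3]1>>CC(c1ccncc1)=[C:4]=[O:3].O=[C:5]=[CH2:2]`, the bonds to be broken are C2-C4 and C5-O3. The step drawn here, read from left to right, is a [2+2] cycloreversion of a 4-alkylidene beta-lactone to two ketenes. The reactant `C/C(=[C:4]1\[CH2:2][C:5](=O)[O:3]1)c1ccncc1` is a four-membered lactone whose ring runs from C4 through C2, C5 and O3 back to C4. C2 is a methylene carbon. C5 is the carbonyl carbon of the lactone, and its doubly bonded oxygen stands outside the ring. C4 is joined by a double bond to a carbon outside the ring, and that carbon bears a methyl group and a pyridine ring, attached through the ring carbon opposite the pyridine nitrogen. Cutting the lactone ring at the two breaking bonds gives two separate molecules on the product side. One is `CC(=[C:4]=[O:3])c1ccncc1`, a ketene in which C4 stands between O3 and the carbon that bears the methyl group and the pyridine ring. In this molecule, O3-C4 rises to a double bond. The other is `[CH2:2]=[C:5]=O`, the unsubstituted ketene, in which C5 stands between the methylene end C2 and the former carbonyl oxygen. In this molecule, C2-C5 rises to a double bond. Electronic energies in the gas phase are used throughout; each reaction energy is taken between the separate, relaxed molecules of the two sides; one set of geometries, optimised at B3LYP-D3(BJ)/def2-SVP, serves both levels. For this step the calculation gives a reaction energy of 24.5 kcal/mol at B3LYP/def2-SVP and of 28.4 kcal/mol at B3LYP-D3(BJ)/def2-SVP: a shift of +3.9 kcal/mol. Over 54 counted steps of this class, the median shift is +3.9 kcal/mol, with eight of ten between +3.2 kcal/mol and +5.5 kcal/mol; this step, one of those counted, lies inside that span. Given a further step of the class, add 3.9 kcal/mol to the value at B3LYP/def2-SVP, and the result estimates its reaction energy at B3LYP-D3(BJ)/def2-SVP, with a margin of 1.6 kcal/mol, that span's farthest reach from its median; such a margin covers the move from one level to the other and says nothing of the error left at the second. On this step 24.5 kcal/mol plus 3.9 kcal/mol gives 28.4 kcal/mol, which is the value computed at B3LYP-D3(BJ)/def2-SVP to the tenth.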